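`C/[N:9]=[N+:8](\C)[N-:3]c1cccc(F)c1.Br[C:7]#[CH:2]`

The forecaster thought first of the negatively charged nitrogen N3 on seeing `C/[N:9]=[N+:8](\C)[N-:3]c1cccc(F)c1.Br[C:7]#[CH:2]>>C[N:9]1[N:8](C)[N:3](c2cccc(F)c2)[C:7](Br)=[CH:2]1`. As drawn, from left to right, this step is a 1,3-dipolar cycloaddition of an azimine to an alkyne. Partner A is `C/[N:9]=[N+:8](\C)[N-:3]c1cccc(F)c1`, which bears N3, N8 and N9, and partner B is `[CH:2]#[C:7]Br`, which bears C2 and C7.

The drawing can be read without any computation. N3 bears the negative charge and the aryl group, N8 bears the positive charge and a methyl group, and N9 bears a methyl group and a double bond to N8. In the other molecule, C7 bears the bromine and C2 bears a hydrogen. Two bonds form, N9-C2 and N3-C7, and the drawn product holds a ring of five atoms. N9-N8 drops to a single bond in that product, and C2-C7 drops from a triple to a double bond.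

The forecaster reasoned that N3 was the nucleophilic end of an electron-rich dipole. The occupied frontier orbital of that dipole should dominate, acting on a low-lying empty orbital of the alkyne. The forecaster judged C7 to be the more electrophilic end of the alkyne. N3-C7 should therefore be the more advanced bond at the transition state, and N9-C2 should lag. The forecaster expected the neighbouring aryl group and bromine to push the N3-C7 contact slightly outward. The forecaster reasoned that two pi bonds would become two sigma bonds in a strongly exothermic step. It concluded that the transition state should be early, with both forming bonds still long. It guessed a figure for the barrier and a length for each forming bond, with N3-C7 the shorter of the two.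

Each of these claims needs its own number, and the sceptic's order of business starts with the simplest matter. Before any length means anything, is there one saddle point between the two ends, or are there several? The path has a single stage, and the saddle point has a single imaginary frequency of 399i cm-1.

Where do the reacting atoms stand at that point? The optimised structure has an N9-C2 distance of 2.03 Å at the transition state, and the forecast of 2.32 Å for N9-C2 was 0.29 Å too long. The other forming bond comes in with an N3-C7 distance of 2.34 Å. The forecast of 2.10 Å for N3-C7 was 0.24 Å too short.

A distance tells how near two atoms have come. How much bond is present at that distance? Answering this calls for a definition. Charges are IAO charges and bond orders are Wiberg bond orders in the IAO basis, at B3LYP-D3(BJ)/def2-SVP. In these terms the saddle point carries an N9-C2 bond order of 0.39 at the transition state and an N3-C7 bond order of 0.24. For scale, the path closes with an N9-C2 distance of 1.39 Å at the product end of the path and an N3-C7 distance of 1.44 Å. The bonds already present in the partners need a look as well, and at the saddle point they show an N9-N8 bond order of 1.28 at the transition state, an N8-N3 bond order of 1.30 and a C2-C7 bond order of 2.44.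

Raw bond orders still leave open where the saddle point lies between the two ends. N9-C2 stands at 34% of its change in bond order, and N3-C7 stands at 24% of its change in bond order. The forecast that N3-C7 would be the more advanced bond does not hold: N9-C2 is ahead. On average the two forming bonds stand at 29% of their change in bond order; on the position of the saddle point, the blind forecast that the transition state would be early holds: the saddle point is early.

What moves as the system crosses the saddle point? N9-C2 makes up 54% of the stretching of the two forming bonds in the imaginary mode, and N3-C7 makes up 46% of the stretching of the two forming bonds in the imaginary mode.

Has charge passed between the partners by then? Partner A has given up 0.09 e of charge at the transition state, and partner B has taken up 0.09 e of charge at the transition state. Which frontier orbitals are on offer? Partner A brings the HOMO of partner A at -5.5 eV at B3LYP-D3(BJ)/def2-SVP, and partner B brings the LUMO of partner B at 0.0 eV at B3LYP-D3(BJ)/def2-SVP. The gap from the HOMO of partner B to the LUMO of partner A at B3LYP-D3(BJ)/def2-SVP, 5.8 eV, is larger than the gap from the HOMO of partner A to the LUMO of partner B at B3LYP-D3(BJ)/def2-SVP, 5.5 eV.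

Now the energies, and a height means nothing until its terms are fixed. Barriers are counted from the complex of the two partners; unless something else is named they are given in electronic energy, in the gas phase, at ωB97M-V/def2-TZVP//B3LYP-D3(BJ)/def2-SVP.

What does it cost to bend each partner into its shape at the saddle point? The electronic distortion energy of partner A at B3LYP-D3(BJ)/def2-SVP in the gas phase, 12.1 kcal/mol, and that of partner B, 12.7 kcal/mol, are about the same. What comes back once the two distorted partners interact? The 12.1 kcal/mol of electronic energy to distort partner A, the 12.7 kcal/mol of electronic energy to distort partner B and the electronic interaction energy of -13.8 kcal/mol between them add up to the barrier of 11.0 kcal/mol in electronic energy above the separated molecules at B3LYP-D3(BJ)/def2-SVP in the gas phase.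

Does a surrounding medium disturb that figure? Going from the gas phase to a conductor-like polarizable continuum model of acetonitrile at B3LYP-D3(BJ)/def2-SVP, in electronic energy, raises the barrier, counted from the separated molecules, by 1.9 kcal/mol. Going from the gas phase to the SMD (solvation model based on density) continuum model of acetonitrile at B3LYP-D3(BJ)/def2-SVP, in electronic energy, moves the barrier, counted from the separated molecules, by 0.7 kcal/mol, which counts as about the same.

What lies at the far end of the path? The step as a whole comes to a reaction energy of -49.0 kcal/mol in electronic energy between the minima at the two ends of the path at ωB97M-V/def2-TZVP//B3LYP-D3(BJ)/def2-SVP in the gas phase.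

There remains the height itself, counted from the complex, and a careful reader will ask how much it depends on the method. One answer is a barrier of 21.0 kcal/mol in electronic energy above the complex of the two partners at M06-2X/def2-TZVP//B3LYP-D3(BJ)/def2-SVP in the gas phase. A second answer is a barrier of 22.3 kcal/mol in electronic energy above the complex of the two partners at ωB97X-D/def2-TZVP//B3LYP-D3(BJ)/def2-SVP in the gas phase. The main question closes with a barrier of 20.0 kcal/mol in electronic energy above the complex of the two partners at ωB97M-V/def2-TZVP//B3LYP-D3(BJ)/def2-SVP in the gas phase, and the blind forecast of 16.0 kcal/mol for the barrier in electronic energy above the complex of the two partners at ωB97M-V/def2-TZVP//B3LYP-D3(BJ)/def2-SVP in the gas phase was 4.0 kcal/mol too low.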